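The bonds to be made and broken in this case are named by the atom labels of `C[C:5](=[O:7])[C:2](c1ccccn1)=[C:3]=[O:8].C[C:10]#[CH:6]>>C[c:5]1[o:7][c:10](C)[cH:6][c:3](=[O:8])[c:2]1-c1ccccn1`. The step drawn here, read from left to right, is a [4+2] cycloaddition of an alpha-oxoketene with an alkyne to a 4H-pyran-4-one. Two bonds form, O7-C10 and C3-C6, and no bond breaks outright as drawn. The oxoketene `C[C:5](=[O:7])[C:2](=[C:3]=[O:8])c1ccccn1` carries two groups on C2, which is doubly bonded to C3: an acetyl group, whose carbonyl carbon is C5 and whose oxygen is O7, and a pyridine ring, joined to C2 through the ring carbon next to its nitrogen. C3 bears only C2 and O8. The alkyne `[CH:6]#[C:10]C` is propyne: C10 bears the methyl group, C6 bears the hydrogen, and a triple bond joins the two. The atoms O7, C5, C2 and C3 make up the chain that takes in both alkyne carbons. At one end of that chain, O7 bonds to C10, the carbon with the methyl group; at the other end, C3 bonds to C6, the carbon with the hydrogen. Within the chain, O7-C5 drops to a single bond, C5-C2 rises to a double bond, and C2-C3 drops to a single bond. In the alkyne part, C10-C6 drops to a double bond. O8 is drawn as a carbonyl oxygen on C3 on both sides of the reaction. The product `C[c:10]1[cH:6][c:3](=[O:8])[c:2](-c2ccccn2)[c:5](C)[o:7]1` has a new six-membered ring of one oxygen and five carbons, in which O7 lies between the two methyl-bearing carbons C5 and C10, and the pyridine ring on C2 stands next to the carbonyl carbon C3.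

Both barriers are electronic energies in the gas phase, counted from the separated molecules, on geometries from B3LYP-D3(BJ)/def2-SVP. At B3LYP-D3(BJ)/def2-SVP this step's barrier is 17.3 kcal/mol, at B3LYP-D3(BJ)/def2-TZVP 20.4 kcal/mol: a move by +3.1 kcal/mol. The class's own record, 47 steps computed alike: a median move of +3.4 kcal/mol, eight of ten from +2.9 kcal/mol to +4.1 kcal/mol: this step lies inside that span. Add the class's median to a barrier at B3LYP-D3(BJ)/def2-SVP: in eight of ten or more of these steps the sum lay within 0.7 kcal/mol of the barrier at B3LYP-D3(BJ)/def2-TZVP; on a next step of the class allow for as much. On this step itself 17.3 kcal/mol with the median added gives 20.7 kcal/mol, 0.3 kcal/mol from the 20.4 kcal/mol at B3LYP-D3(BJ)/def2-TZVP: within that allowance.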